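The question is which bonds the step `COC(OC)[C:6]#[N+:7][CH-:2][C:4](OC)=[O:3]>>COC(OC)[c:6]1[o:3][c:4](OC)[cH:2][n:7]1` makes and breaks, and what stands at its reacting atoms.

The step drawn here, read from left to right, is a ring closure of a C-acyl nitrile ylide to an oxazole.

The one bond to be made is C6-O3, and no link between two atoms is broken outright. C6-O3 joins the terminal carbon of the ylide's triple bond to the carbonyl oxygen of its ester group. C4-O3 drops to a single bond, and C2-C4 rises to a double bond. C6-N7 is a triple bond in the reactant and a double bond in the product, drawn with alternating bonds.

The reactant `CO[C:4](=[O:3])[CH-:2][N+:7]#[C:6]C(OC)OC` is an open chain. N7 bears a formal positive charge and is bonded to C6 and C2. C2 bears a formal negative charge and one hydrogen. C4 is the carbonyl carbon of a methyl ester group, and its methoxy group stands beside O3. C6 carries a dimethoxymethyl group.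

The product `CO[c:4]1[cH:2][n:7][c:6](C(OC)OC)[o:3]1` is a neutral molecule with no formal charges. Its oxazole is a five-membered ring of three carbons, one oxygen and one nitrogen. In that ring, O3 is bonded to C4 and C6, and N7 is bonded to C6 and C2.

All energies are electronic energies in the gas phase; a reaction energy is the difference between the reactant and the product, each at its lowest located minimum; the two levels differ in how the energy is computed, not in the structures: the geometries are those of B3LYP-D3(BJ)/def2-SVP.

The reaction energy of this step is -20.6 kcal/mol at B3LYP-D3(BJ)/def2-SVP, -26.8 kcal/mol at ωB97M-V/def2-TZVP: a shift of -6.2 kcal/mol.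

Among the 54 steps counted for this class, shifts run from -8.7 kcal/mol to -6.6 kcal/mol in eight cases of ten, with a median of -7.9 kcal/mol; among those counted, this step lies over that span.

As to a further step of the class, the estimate of the reaction energy at ωB97M-V/def2-TZVP is the value at B3LYP-D3(BJ)/def2-SVP less 7.9 kcal/mol, give or take 1.3 kcal/mol (how far that span reaches from its median); what the margin covers is the shift's spread among the counted steps, not the error of either level.

Applied to this step, the rule turns -20.6 kcal/mol into -28.5 kcal/mol (less 7.9 kcal/mol); the value computed at ωB97M-V/def2-TZVP is -26.8 kcal/mol; the two values lie 1.7 kcal/mol apart, outside the margin; taken over unchanged, the value at B3LYP-D3(BJ)/def2-SVP would lie 6.2 kcal/mol from the one at ωB97M-V/def2-TZVP.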